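`C[Si](C)(C)O[C:9]1=[C:1](C)[CH2:10][CH:3]=[CH:11][CH2:8]1>>C[Si](C)(C)O[c:9]1[c:1](C)[cH:10][cH:3][cH:11][cH:8]1.[H][H]`

`C[C:1]1=[C:9](c2ccc([N+](=O)[O-])cc2)[CH2:8][CH:11]=[CH:3][CH2:10]1>>C[c:1]1[c:9](-c2ccc([N+](=O)[O-])cc2)[cH:8][cH:11][cH:3][cH:10]1.[H][H]`

As drawn, from left to right, either reaction is a loss of dihydrogen from a cyclohexa-1,4-diene to an arene.

One change between the two structures: the group on C9. In the trimethylsiloxy member, C9 carries an oxygen, and that oxygen carries a silicon with three methyl groups. In the 4-nitrophenyl member, C9 is bonded straight to a carbon of a benzene ring, and a nitro group stands on the ring carbon opposite that attachment point. Everything else in the two reactants is drawn alike. Each is a six-membered carbon ring, going round as C9, C1, C10, C3, C11, C8. C1 carries a methyl group. C9-C1 is drawn double and so is C3-C11. C8 and C10 are methylene carbons, H8 being one of the two hydrogens on C8 and H10 one of the two on C10; they stand three ring bonds apart either way round.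

The bond changes as drawn are common to both members: H8-C8 breaks, C10-H10 breaks, and H8-H10 forms. C9 has no bond marked as forming or breaking, and it is bonded directly to C8, so the changed group is on a ring carbon next to a carbon that loses a hydrogen. From C10, C9 is two ring bonds off, through C1.

The products are dihydrogen and a benzene ring with the methyl group on C1 and the changed group on the neighbouring C9; C8, C11, C3 and C10 each carry one hydrogen.

The energies at both levels rest on the geometries optimised at B3LYP-D3(BJ)/def2-SVP; which barrier is the lower is said only for gaps over 1.0 kcal/mol; the kind of energy and the medium stay the same throughout: electronic energy, in the gas phase; for either member a barrier is the height above the reactant at its lowest located minimum.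

At B3LYP-D3(BJ)/def2-SVP, the trimethylsiloxy member has a barrier of 47.5 kcal/mol and the 4-nitrophenyl member one of 45.6 kcal/mol; between the two lies a gap of 1.9 kcal/mol, the 4-nitrophenyl member being the lower.

The trimethylsiloxy member comes to a barrier of 51.1 kcal/mol at ωB97M-V/def2-TZVP, the 4-nitrophenyl member to one of 49.8 kcal/mol; the 4-nitrophenyl member's is the lower by 1.3 kcal/mol.

With the change of level the trimethylsiloxy member's barrier moves by +3.6 kcal/mol and the 4-nitrophenyl member's by +4.2 kcal/mol: the gap (the 4-nitrophenyl member's barrier less the trimethylsiloxy member's) goes from -1.9 kcal/mol to -1.3 kcal/mol and so moves by 0.6 kcal/mol.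

Across 107 counted pairs of 71 reactions in this class, the same change of level moves a barrier by 3.6 kcal/mol in the median and a pair's gap by 0.2 kcal/mol, sizes without sign; eight of ten gaps move by 0.4 kcal/mol or less; counted over the 45 pairs whose gap is called at B3LYP-D3(BJ)/def2-SVP: the same order at ωB97M-V/def2-TZVP in 40, the other order in none, too close to call in 5; the count holds this pair too.

If a further pair of this class is in question, the gap at B3LYP-D3(BJ)/def2-SVP stands for the gap at ωB97M-V/def2-TZVP, give or take 0.4 kcal/mol in eight cases of ten; a single barrier is another matter: its median move, 3.6 kcal/mol, is at least twice the gap's, 0.2 kcal/mol; these numbers are on the change of level alone, not on how true either level is.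

With 0.6 kcal/mol, the move of this pair's gap lies beyond the 0.4 kcal/mol that eight of ten keep; and the order stands: the lower barrier is the 4-nitrophenyl member's at B3LYP-D3(BJ)/def2-SVP and at ωB97M-V/def2-TZVP.

How often such an estimate holds was counted on some computed cases of the class; for further cases it may hold less often.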